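Study notes on one step, for later use: `COC(=O)[C:8](/[CH:6]=[N:4]/c1cccc(OC)c1)=[N+:3]=[N-:2]>>COC(=O)[c:8]1[cH:6][n:4](-c2cccc(OC)c2)[n:2][n:3]1`.

The forecaster pictured the lone pair on N4 attacking N2, the terminal nitrogen of the diazo group. As drawn, from left to right, this step is a ring closure of an alpha-diazoimine to a 1,2,3-triazole.

First, the drawing. C8 carries the ester group and is bonded to C6 and to N3, and N3 is bonded to N2. C6 is the imine carbon, doubly bonded to N4. N4 also carries the aryl ring, with its methoxy group in the meta position. As drawn, N4-N2 forms and no bond breaks. The product has a five-membered ring, with the ester group on a ring carbon.

The forecaster assumed a single concerted closure of the open chain. It reasoned that the ester group on C8 would pull electron density from the diazo carbon and leave N2 more electrophilic. It argued that the closure would gain the stabilisation of an aromatic five-membered ring. The main cost was thought to be bending the linear diazo unit and twisting the imine until the lone pair on N4 could reach N2. The forecaster concluded that the aromatic gain and the electrophilic terminus should fix the barrier in free energy. The forecaster expected the N4-N2 distance at the transition state to sit where orbital overlap would be significant and the ring still unformed. It reasoned that the transition state would be central in geometry, between open chain and closed ring.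

Now to the calculation. Barriers are counted from the minimum at the reactant end of the path; unless something else is named they are given in free energy (low modes after Grimme, 1 M), in the gas phase, at ωB97M-V/def2-TZVP//B3LYP-D3(BJ)/def2-SVP.

How high is the climb? It comes out as a barrier of 10.1 kcal/mol in free energy (low modes after Grimme, 1 M) above the minimum at the reactant end of the path at ωB97M-V/def2-TZVP//B3LYP-D3(BJ)/def2-SVP in the gas phase. The blind forecast of 14.0 kcal/mol for the barrier in free energy (low modes after Grimme, 1 M) above the minimum at the reactant end of the path at ωB97M-V/def2-TZVP//B3LYP-D3(BJ)/def2-SVP in the gas phase lies 3.9 kcal/mol over the calculated value.

The other energy to note is a -16.4 kcal/mol reaction energy in free energy (low modes after Grimme, 1 M) between the minima at the two ends of the path at ωB97M-V/def2-TZVP//B3LYP-D3(BJ)/def2-SVP in the gas phase.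

Next, the length of the new bond. The path ends with an N4-N2 distance of 1.36 Å at the product end of the path, and the optimised structure of the saddle point has an N4-N2 distance of 2.26 Å at the transition state. The forecast of 2.05 Å for N4-N2 is 0.21 Å shorter than the calculated value.

What about the bond orders? The bond orders are of Wiberg's kind, in the IAO basis and the charges are IAO charges, at B3LYP-D3(BJ)/def2-SVP. The calculation finds N4-N2 with a bond order of 0.30 at the transition state, and N4-N2 stands at 22% of its change in bond order. The neighbouring bonds stand at C6-C8 with a bond order of 1.17, N4-C6 with a bond order of 1.70 and N3-N2 with a bond order of 2.26.

As for the path itself, the path runs in two stages through a single transition state, with no minimum between them. The blind forecast that the transition state would be central does not hold: this is an early transition state.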